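Two ring openings are compared here, and the drawn structures already fix the terms of the comparison. One of them is `C[Si](C)(C)C[C@@H:6]1[C:7](C)=[CH:1][C:2]1=O>>C[Si](C)(C)C/[CH:6]=[C:7](\C)[CH:1]=[C:2]=O`. Its reactant is a four-membered ring ketone. The carbonyl carbon is C2, C1 and C7 are joined by the ring double bond, C7 bears a methyl group, and the saturated ring carbon C6 bears the (trimethylsilyl)methyl group. The other reaction starts from `C[C:7]1=[CH:1][C:2](=O)[C@H:6]1c1ccco1`, the same ring with a 2-furyl group on C6. In the (trimethylsilyl)methyl member, C6 is attached to a methylene carbon, and the silicon is attached to that methylene. In the 2-furyl member, C6 is attached directly to a carbon of the furan ring.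

The change therefore stands on an atom that loses a bond. In both reactions C2-C6 breaks, C2-C1 rises to a double bond, C7-C6 rises to a double bond, and C1-C7 drops to a single bond. C6 keeps its group and ends as a carbon of the new alkene, while C2 ends as the central carbon of a ketene.

Three questions are open. What does exchanging the group on C6 do to the barrier? What happens to the breaking bond at the transition state? Where, in energy, does each opening end?

For the energies, the level is ωB97M-V/def2-TZVP//B3LYP-D3(BJ)/def2-SVP in the gas phase and the energies are given in electronic energy, unless something else is named; a barrier is counted from the minimum at the reactant end of the path. Turning to the barrier, going from the 2-furyl member to the (trimethylsilyl)methyl member raises the barrier in electronic energy above the minimum at the reactant end of the path at ωB97M-V/def2-TZVP//B3LYP-D3(BJ)/def2-SVP in the gas phase by 3.3 kcal/mol, from 24.1 kcal/mol to 27.4 kcal/mol.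

The bond to examine at each transition state is C2-C6, which joins the carbonyl carbon to the atom bearing the varied group. How long is it there? C2-C6 at the transition state of the 2-furyl member, 2.12 Å, is longer than that bond at the transition state of the (trimethylsilyl)methyl member, 2.08 Å. For the progress of that bond, the bond orders are of Wiberg's kind, in the IAO basis, at B3LYP-D3(BJ)/def2-SVP. How much of its change in bond order has C2-C6 made? The share of its change in bond order that C2-C6 has made at the transition state of the 2-furyl member, 57%, and that at the transition state of the (trimethylsilyl)methyl member, 54%, are about the same. As for the place of the saddle point on the path, the transition state is central in both members.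

Now the two ends of each path. The reaction energy in electronic energy between the minima at the two ends of the path at ωB97M-V/def2-TZVP//B3LYP-D3(BJ)/def2-SVP in the gas phase for the 2-furyl member, 0.2 kcal/mol, is lower than that for the (trimethylsilyl)methyl member, 1.6 kcal/mol.

A second pair of barriers completes the comparison. One is a barrier of 24.6 kcal/mol in electronic energy above the minimum at the reactant end of the path at B3LYP-D3(BJ)/def2-SVP in the gas phase for the (trimethylsilyl)methyl member. The other is a barrier of 19.1 kcal/mol in electronic energy above the minimum at the reactant end of the path at B3LYP-D3(BJ)/def2-SVP in the gas phase for the 2-furyl member.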